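Let us put the step on the board: `C[C:1]1(C)[CH:7]=[C:2](c2ccco2)[CH:9]=[CH:4][S:8]1>>C[C:1](C)=[CH:7]/[C:2](c1ccco1)=[CH:9]\[CH:4]=[S:8]`. C1 carries two methyl groups and is bonded to S8, in a six-membered ring as drawn. C7 stands next to C1 and holds one hydrogen. C2, the next atom along, carries the furan ring. C4, the other neighbour of S8, holds one hydrogen, as does C9 beside it.

Reading the two sides against each other, S8-C1 breaks. Along the chain, S8-C4 rises to a double bond, C1-C7 rises to a double bond and C2-C9 rises to a double bond, while C7-C2 drops to a single bond and C9-C4 drops to a single bond. The step drawn here, read from left to right, is a six-electron ring opening of a 2H-thiopyran, in which the bond from sulfur to the saturated ring carbon breaks, to an open-chain thiocarbonyl compound with a cis middle double bond.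

We optimise the saddle point and the minima on both sides at B3LYP-D3(BJ)/def2-SVP, and every other level is a single point on those geometries. How high is the saddle point above the ring? How far does that number differ from level to level? And what separates the ring from the open chain?

To fix our terms, the level here is B3LYP-D3(BJ)/def2-SVP in the gas phase and the kind of energy electronic energy, save where another is named; a barrier is measured from the reactant at its lowest located minimum. The calculation finds a 20.7 kcal/mol barrier in electronic energy above the reactant at its lowest located minimum at B3LYP-D3(BJ)/def2-SVP in the gas phase. Beside it on the board we write a 20.6 kcal/mol barrier in electronic energy above the reactant at its lowest located minimum at B3LYP/def2-SVP//B3LYP-D3(BJ)/def2-SVP in the gas phase. The next line holds a 19.6 kcal/mol barrier in electronic energy above the reactant at its lowest located minimum at B3LYP-D3(BJ)/6-31G(d)//B3LYP-D3(BJ)/def2-SVP in the gas phase. Beneath that stands a 26.8 kcal/mol barrier in electronic energy above the reactant at its lowest located minimum at M06-2X/6-311+G(d,p)//B3LYP-D3(BJ)/def2-SVP in the gas phase. The closing line carries a 28.2 kcal/mol barrier in electronic energy above the reactant at its lowest located minimum at ωB97X-D/def2-TZVP//B3LYP-D3(BJ)/def2-SVP in the gas phase.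

Now the reaction energies, line by line in the same order. For the geometry's own level we note a reaction energy in electronic energy between the reactant and the product, each at its lowest located minimum at B3LYP-D3(BJ)/def2-SVP in the gas phase that comes to 11.6 kcal/mol. Beside it we note a reaction energy in electronic energy between the reactant and the product, each at its lowest located minimum at B3LYP/def2-SVP//B3LYP-D3(BJ)/def2-SVP in the gas phase that comes to 9.0 kcal/mol. The next entry is a reaction energy in electronic energy between the reactant and the product, each at its lowest located minimum at B3LYP-D3(BJ)/6-31G(d)//B3LYP-D3(BJ)/def2-SVP in the gas phase that comes to 8.7 kcal/mol. Then comes a reaction energy in electronic energy between the reactant and the product, each at its lowest located minimum at M06-2X/6-311+G(d,p)//B3LYP-D3(BJ)/def2-SVP in the gas phase that comes to 14.1 kcal/mol. The closing entry is a reaction energy in electronic energy between the reactant and the product, each at its lowest located minimum at ωB97X-D/def2-TZVP//B3LYP-D3(BJ)/def2-SVP in the gas phase that comes to 14.1 kcal/mol.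

Now we set each line of barriers against the geometry's own level. Take the dispersion term: at B3LYP-D3(BJ)/def2-SVP, in electronic energy, the D3(BJ) dispersion term moves the barrier, counted from the reactant at its lowest located minimum, by 0.1 kcal/mol, which counts as about the same. On the line with the other basis set, in electronic energy in the gas phase, the change from B3LYP-D3(BJ)/def2-SVP to B3LYP-D3(BJ)/6-31G(d)//B3LYP-D3(BJ)/def2-SVP lowers the barrier, counted from the reactant at its lowest located minimum, by 1.1 kcal/mol. On the line beneath, in electronic energy in the gas phase, the change from B3LYP-D3(BJ)/def2-SVP to M06-2X/6-311+G(d,p)//B3LYP-D3(BJ)/def2-SVP raises the barrier, counted from the reactant at its lowest located minimum, by 6.1 kcal/mol. And on the closing line, in electronic energy in the gas phase, the change from B3LYP-D3(BJ)/def2-SVP to ωB97X-D/def2-TZVP//B3LYP-D3(BJ)/def2-SVP raises the barrier, counted from the reactant at its lowest located minimum, by 7.5 kcal/mol.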